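A carbene meeting a carbon-hydrogen bond: that, the forecaster thought, is an insertion. I write the reaction down before going on: `[H]/[C-:6]=[O+:8]\[H].C=C(N[CH3:7])N(C)C>>C=C(N[CH2:7][CH2:6][OH:8])N(C)C`. The small reactant is `[H]/[C-]=[O+]\[H]`, the other one is `C=C(NC)N(C)C`, and the product side is one molecule, `C=C(NCCO)N(C)C`.

I read the bonds off the drawing. C6-H7 forms. C6-C7 forms. C7-H7 breaks. The three reacting atoms make a ring of three at the saddle point. O8 sits on C6 on both sides of the arrow. C7 sits next to a nitrogen.

Now the forecaster's reasoning. The forecaster pictured C6 with a lone pair and an empty orbital, and it reasoned that O8 feeds that empty orbital and steadies the carbene. The forecaster reasoned that the nitrogen next to C7 makes the bond to H7 easier to attack. It thought that the neighbouring double bond would claim part of that help. The forecaster expected the empty orbital on C6 to engage H7 ahead of the carbon-carbon contact. The bond from C6 to H7 should then be advanced at the transition state, and the contact from C6 to C7 should still be long. For the height, the forecaster argued that a steadied carbene should meet a real barrier, and it expected the nitrogen to keep that barrier low. For the position, the forecaster expected a strong release of energy to pull the transition state toward the reactants. It judged that the advanced hydrogen transfer would pull the other way, so it guessed a central transition state.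

I turn to the geometry. The calculation gives 1.24 Å for C6-H7 and 2.37 Å for C6-C7 and 1.40 Å for C7-H7 at the transition state.

Next I ask how far each bond has changed. A word on definitions: the charges are IAO charges and the bond orders are of Wiberg's kind, in the IAO basis, at B3LYP-D3(BJ)/def2-SVP on the data set's geometries. The calculation gives C6-H7 with a bond order of 0.59 at the transition state, C6-C7 with a bond order of 0.45 and C7-H7 with a bond order of 0.35. On the shares of change: C6-H7 stands at 63% of its change in bond order, and C6-C7 stands at 46% of its change in bond order. For the breaking bond, C7-H7 stands at 63% of its change in bond order. Over the set, on average the three forming and breaking bonds stand at 57% of their change in bond order. The calculation also gives a synchronicity of 0.90 at the transition state.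

Now I need energies. The convention is this: what follows is electronic energy at B3LYP-D3/TZVP in the gas phase wherever nothing else is named, with each barrier counted from the separate reactants, each as the data set optimised it on its own. The RGD1 data set reports no path followed from this saddle point at a DFT level; it assigned the saddle point to this reaction with a trained classifier; the energies, at B3LYP-D3/TZVP, are the set's own, and the bond orders and charges are ours, at B3LYP-D3(BJ)/def2-SVP on the set's geometries. The calculation gives a barrier of 8.1 kcal/mol in electronic energy at B3LYP-D3/TZVP in the gas phase (above the separate reactants, each as the data set optimised it on its own). For the whole step it gives a -71.8 kcal/mol reaction energy in electronic energy at B3LYP-D3/TZVP in the gas phase (between the molecules of the two sides, each as the data set optimised it on its own). For the way back it gives a reverse barrier in electronic energy at B3LYP-D3/TZVP in the gas phase (above the product as the data set optimised it on its own) that comes to 79.9 kcal/mol.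

I go through the verdicts one at a time. On the new bond to hydrogen: the blind forecast of 1.30 Å for C6-H7 at the transition state was 0.06 Å too long, which counts as a hit. On the new carbon-carbon bond: the forecast of 2.15 Å for C6-C7 was 0.22 Å too short. On the position of the saddle point: the blind forecast that the transition state would be central holds: the transition state is central. On the height: the blind forecast of 13.0 kcal/mol for the barrier in electronic energy at B3LYP-D3/TZVP in the gas phase (above the separate reactants, each as the data set optimised it on its own) was 4.9 kcal/mol too high.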